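On seeing the structures, the forecaster thought of a dipole adding across a carbon-carbon triple bond to close a ring. The drawn reaction is `COc1ccc([C:1]#[N+:4][CH2-:2])cc1.CC[C:5]#[CH:8]>>CC[C:5]1=[CH:8][C:1](c2ccc(OC)cc2)=[N:4][CH2:2]1`. Partner A is `[CH2-:2][N+:4]#[C:1]c1ccc(OC)cc1`, which bears C1, C2 and N4, and partner B is `[CH:8]#[C:5]CC`, which bears C5 and C8. As drawn, C1 carries the methoxyphenyl group and is joined to N4, and N4 is joined to the methylene carbon C2, which bears the formal negative charge. In the alkyne, C5 carries the ethyl group and C8 carries a hydrogen. Two new bonds are needed, C1-C8 and C2-C5, and the product `CCC1=CC(c2ccc(OC)cc2)=NC1` is a five-membered ring.

The forecaster reasoned that the dipole is a strong nucleophile with its negative charge mainly on the methylene end. It reasoned that the methoxyphenyl group should push the dipole's highest occupied orbital up. The alkyne was thought to offer no help of its own, so the forecaster expected an orbital gap of middling size and a barrier that would not vanish. The forecaster argued that joining the methylene end to the ethyl-bearing carbon should be the less comfortable sense of addition, so the barrier was expected to sit somewhat above that of the other sense. On geometry, the forecaster pictured the carbanion-like methylene end as the one that would bond soonest. The contact from the methylene end was therefore expected to be the shorter of the two at the saddle point, while the contact from the aryl-bearing carbon should stay the longer. The forecaster reasoned that an energetic dipole and an energy-releasing ring closure should place the transition state early, with both new bonds expected to be still long.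

The geometry comes first in the calculation. The optimised saddle point is characterised by a single imaginary frequency of 320i cm-1, and the path runs in one stage. On the aryl side, the structure has C1-C8 at 2.45 Å at the transition state. The forecast of 2.50 Å for C1-C8 is 0.05 Å longer than the calculated value and counts as a hit. On the methylene side, the same structure shows C2-C5 at 2.50 Å. For this second contact, the forecast of 2.32 Å for C2-C5 is 0.18 Å shorter than the calculated value. Set side by side, C1-C8 at the transition state, 2.45 Å, is shorter than C2-C5, 2.50 Å. For reference, the closed ring has C1-C8 at 1.48 Å at the product end of the path and C2-C5 at 1.51 Å.

How much bonding do these distances carry? Here bond orders are Wiberg bond orders in the IAO basis, at B3LYP-D3(BJ)/def2-SVP. By that count, the bond order of C1-C8 at the transition state, 0.21, and that of C2-C5, 0.20, are about the same. The alkyne keeps a C8-C5 bond order of 2.65 at the transition state, and the dipole has a C2-N4 bond order of 1.47. Relative to the product, C1-C8 has covered 18% of the way to its product bond order, and C2-C5 has covered 20% of the way to its product bond order. The analysis also yields a synchronicity of 0.97 at the transition state. The motion along the imaginary mode is shared differently: of the stretching of the two forming bonds in the imaginary mode, C2-C5 makes up 72%.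

The next question is the position of the saddle point along the path. The two forming bonds have made 19% of their change in bond order on average at the transition state. The blind forecast that the transition state would be early holds: this is an early transition state.

The energies remain. Throughout, energies are given in electronic energy at ωB97X-D/def2-TZVP//B3LYP-D3(BJ)/def2-SVP in the gas phase, unless something else is named, and a barrier is counted from the separated molecules. Ring closure is accompanied by a -94.9 kcal/mol reaction energy in electronic energy between the separate, relaxed molecules of the two sides at ωB97X-D/def2-TZVP//B3LYP-D3(BJ)/def2-SVP in the gas phase. Bending the two molecules into their saddle-point shapes has a price, and the electronic distortion energy of partner A at B3LYP-D3(BJ)/def2-SVP in the gas phase, 10.0 kcal/mol, is larger than that of partner B, 6.7 kcal/mol. Against this stands an electronic interaction energy of -9.6 kcal/mol between the two distorted partners at the transition state at B3LYP-D3(BJ)/def2-SVP in the gas phase. A continuum changes the picture as follows: going from the gas phase to the SMD (solvation model based on density) continuum model of acetonitrile at B3LYP-D3(BJ)/def2-SVP, in electronic energy, raises the barrier, counted from the separated molecules, by 1.4 kcal/mol. The climb itself was evaluated with several functionals and basis sets on one geometry. One of these evaluations yields a barrier of 7.2 kcal/mol in electronic energy above the separated molecules at B3LYP-D3(BJ)/def2-SVP in the gas phase. Another of them is a barrier of 11.3 kcal/mol in electronic energy above the separated molecules at B3LYP/6-31G(d)//B3LYP-D3(BJ)/def2-SVP in the gas phase. The reference value for the comparison is a barrier of 11.0 kcal/mol in electronic energy above the separated molecules at ωB97X-D/def2-TZVP//B3LYP-D3(BJ)/def2-SVP in the gas phase. As to the height of the climb, the blind forecast of 13.0 kcal/mol for the barrier in electronic energy above the separated molecules at ωB97X-D/def2-TZVP//B3LYP-D3(BJ)/def2-SVP in the gas phase lies 2.0 kcal/mol over the calculated value and counts as a hit.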